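Two bonds have to be made in `COC(=O)C[N+:2](=[CH2:1])[O-:4].Clc1cccc([C:5]#[CH:3])c1>>COC(=O)C[N:2]1[CH2:1][CH:3]=[C:5](c2cccc(Cl)c2)[O:4]1`: C1-C3 and O4-C5. Nothing has to be broken outright. C1-N2 drops to a single bond, and C3-C5 is drawn triple on the left and double on the right. The step drawn here, read from left to right, is a 1,3-dipolar cycloaddition of a nitrone to an alkyne.

Let us read the labels off the board. C1 is the methylene end, joined to N2, and N2 also carries O4 and the arm with the methyl ester. C3 is the terminal alkyne carbon, and C5 carries the chlorophenyl ring. So C1 ends up on C3 and O4 on C5, and the new ring on the right runs N2, C1, C3, C5, O4.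

We locate the saddle point and the minima on both sides at B3LYP-D3(BJ)/def2-SVP. At that saddle point the reacting atoms form a ring of five atoms. Every other level we discuss is a single point on those structures. How high is the barrier at the level of the optimisation? What does each other level give for this saddle point, and for the reaction energy?

Unless something else is named, barriers are counted from the separated molecules and given in electronic energy, in the gas phase, at B3LYP-D3(BJ)/def2-SVP. The calculation puts this step at a barrier of 2.6 kcal/mol at B3LYP-D3(BJ)/def2-SVP in the gas phase, in electronic energy, above the separated molecules. For the step as a whole it finds a reaction energy of -56.6 kcal/mol at B3LYP-D3(BJ)/def2-SVP in the gas phase, in electronic energy, between the separate, relaxed molecules of the two sides.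

We begin with the same basis set and another functional. The saddle point there comes out with a barrier of 2.0 kcal/mol at PBE0-D3(BJ)/def2-SVP//B3LYP-D3(BJ)/def2-SVP in the gas phase, in electronic energy, above the separated molecules. For the step as a whole we have a reaction energy of -63.9 kcal/mol at PBE0-D3(BJ)/def2-SVP//B3LYP-D3(BJ)/def2-SVP in the gas phase, in electronic energy, between the separate, relaxed molecules of the two sides. In electronic energy in the gas phase, the change from B3LYP-D3(BJ)/def2-SVP to PBE0-D3(BJ)/def2-SVP//B3LYP-D3(BJ)/def2-SVP moves the barrier, counted from the separated molecules, by 0.6 kcal/mol: the two values count as about the same.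

Still on that basis set, we take a third functional. Its single point carries a barrier of 6.1 kcal/mol at ωB97X-D/def2-SVP//B3LYP-D3(BJ)/def2-SVP in the gas phase, in electronic energy, above the separated molecules. Across the step we write down a reaction energy of -61.4 kcal/mol at ωB97X-D/def2-SVP//B3LYP-D3(BJ)/def2-SVP in the gas phase, in electronic energy, between the separate, relaxed molecules of the two sides. In electronic energy in the gas phase, the change from B3LYP-D3(BJ)/def2-SVP to ωB97X-D/def2-SVP//B3LYP-D3(BJ)/def2-SVP raises the barrier, counted from the separated molecules, by 3.5 kcal/mol.

Now we keep that functional and take another basis set. Here the saddle point has a barrier of 9.2 kcal/mol at ωB97X-D/6-311+G(d,p)//B3LYP-D3(BJ)/def2-SVP in the gas phase, in electronic energy, above the separated molecules. The step as a whole comes to a reaction energy of -54.4 kcal/mol at ωB97X-D/6-311+G(d,p)//B3LYP-D3(BJ)/def2-SVP in the gas phase, in electronic energy, between the separate, relaxed molecules of the two sides. In electronic energy in the gas phase, the change from B3LYP-D3(BJ)/def2-SVP to ωB97X-D/6-311+G(d,p)//B3LYP-D3(BJ)/def2-SVP raises the barrier, counted from the separated molecules, by 6.6 kcal/mol.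

One functional remains, with two basis sets, and we take them in turn. We note a barrier of 4.8 kcal/mol at M06-2X/6-31G(d)//B3LYP-D3(BJ)/def2-SVP in the gas phase, in electronic energy, above the separated molecules. Beside it goes a reaction energy of -63.4 kcal/mol at M06-2X/6-31G(d)//B3LYP-D3(BJ)/def2-SVP in the gas phase, in electronic energy, between the separate, relaxed molecules of the two sides. In electronic energy in the gas phase, the change from B3LYP-D3(BJ)/def2-SVP to M06-2X/6-31G(d)//B3LYP-D3(BJ)/def2-SVP raises the barrier, counted from the separated molecules, by 2.2 kcal/mol.

The last entry on the board pairs that functional with its other basis set. For the saddle point we write a barrier of 7.9 kcal/mol at M06-2X/6-311+G(d,p)//B3LYP-D3(BJ)/def2-SVP in the gas phase, in electronic energy, above the separated molecules. Next to it stands a reaction energy of -55.7 kcal/mol at M06-2X/6-311+G(d,p)//B3LYP-D3(BJ)/def2-SVP in the gas phase, in electronic energy, between the separate, relaxed molecules of the two sides. In electronic energy in the gas phase, the change from B3LYP-D3(BJ)/def2-SVP to M06-2X/6-311+G(d,p)//B3LYP-D3(BJ)/def2-SVP raises the barrier, counted from the separated molecules, by 5.3 kcal/mol.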